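`C=C[C:9](C)=[C:7]=O.C1[CH:5]=[CH:4]1`

Which bonds have to be made and broken between the labelled atoms C9, C7, C5 and C4 in `C=C[C:9](C)=[C:7]=O.C1[CH:5]=[CH:4]1>>C=C[C@:9]1(C)[C:7](=O)[C@H:5]2C[C@@H:4]12`?

The step drawn here, read from left to right, is a [2+2] cycloaddition of a ketene with an alkene to a cyclobutanone.

What are the two molecules on the left? One partner is a ketene, in which C9-C7 is a double bond and C7 also carries the oxygen. C9 bears a methyl group and a vinyl group. The other partner is cyclopropene, whose double bond is C5-C4. Each of these two carbons carries one hydrogen.

Which bonds are new, and which are gone? Two bonds form: C9-C4 and C7-C5. No bond breaks outright as drawn. C9-C7 drops to a single bond. C5-C4 drops to a single bond.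

What stands on the right? The product is one molecule, a cyclobutanone fused to a cyclopropane, the two rings sharing one bond. C9 is a quaternary carbon in the product, and the drawing fixes the configuration at C9, C5 and C4.

The class is one in which two molecules become one; geometries, harmonic frequencies and energies are all computed at B3LYP-D3(BJ)/def2-SVP in the gas phase; both reaction energies are differences between the separate, relaxed molecules of the two sides, product side less reactant side. This step's reaction energy: -49.3 kcal/mol in electronic energy, -44.9 kcal/mol with zero-point energy; the correction is +4.4 kcal/mol. Every vibration keeps some energy even at absolute zero, its zero-point energy; two molecules end as one, so free motion has turned into further vibrations, and the product side holds more zero-point energy. Over all 22,029 computed steps in which two molecules become one, whatever their class, none larger than 28 non-hydrogen atoms, the median of the corrections is +4.5 kcal/mol and four in five fall between +3.4 kcal/mol and +5.6 kcal/mol; for a step whose class is not counted, that gives: electronic reaction energy plus 4.5 kcal/mol, margin 1.1 kcal/mol. That count is mostly of cycloadditions, though, and a whole class of any kind can lie outside its margin. For the 85 steps counted in this class alone the correction has a median of +4.1 kcal/mol and spans +3.5 kcal/mol to +5.0 kcal/mol in four cases of five; the step told here stands inside that range. With the class known, add 4.1 kcal/mol to a further step's electronic reaction energy to get the one with zero-point energy, with a margin of 0.9 kcal/mol, that range's farthest reach from its median; the two margins come from how far the corrections scatter; the error of the level itself is in neither. On this step the coarser rule gives -44.8 kcal/mol against -44.9 kcal/mol computed: 0.1 kcal/mol apart, inside the coarser rule's margin of 1.1 kcal/mol. With the class known, -49.3 kcal/mol plus 4.1 kcal/mol comes to -45.2 kcal/mol, which leaves 0.3 kcal/mol to the computed -44.9 kcal/mol, inside the class's margin of 0.9 kcal/mol; on this step the rule by the count of molecules is the closer of the two.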